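`CO/[C:4]([C:8](=[OH+])[CH:3]=[CH2:2])=[CH:7]\Cl`

Which bonds have to be made here, and which give up a double bond: C2-C7, C2-C3, C4-C7? Look at the step as drawn: `CO/[C:4]([C:8](=[OH+])[CH:3]=[CH2:2])=[CH:7]\Cl>>CO[C:4]1=[C:8](O)[CH+:3][CH2:2][C@H:7]1Cl`. The step drawn here, read from left to right, is a Nazarov cyclisation.

Start with the reactant, `[CH2:2]=[CH:3][C:8](=[OH+])/[C:4](=[CH:7]/Cl)OC`, and read it along its chain of five carbons: C2, C3, C8, C4, C7. C2 is a terminal methylene, double-bonded to C3, which bears one hydrogen. C8 stands in the middle of the chain and carries an oxygen by a double bond; that oxygen bears a hydrogen and the formal positive charge of the molecule. On the other side of C8 comes C4, which bears a methoxy group and is double-bonded to C7. C7 bears one hydrogen and a chlorine, and as drawn the chlorine stands on the same side of that double bond as the methoxy oxygen.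

What has to happen between the two ends of the chain? C2-C7 forms, and it is the one new bond of the step. C2-C3 drops to a single bond. C4-C7 drops to a single bond. Nothing is cut off the chain.

And what do you get? The product, `CO[C:4]1=[C:8](O)[CH+:3][CH2:2][C@H:7]1Cl`, is a five-membered carbon ring. C2 is now a ring methylene, and C7 a stereocentre bearing hydrogen and chlorine. C3 bears the formal positive charge, C8 bears a hydroxyl group, and the carbons with the hydroxyl and methoxy groups share the ring's double bond.

Barriers from the reactant at its lowest located minimum, in electronic energy, in the gas phase, on geometries optimised at B3LYP-D3(BJ)/def2-SVP. The barrier of this step: 17.9 kcal/mol at B3LYP-D3(BJ)/def2-SVP; 16.8 kcal/mol at ωB97M-V/def2-TZVP; the move, -1.1 kcal/mol. Among the 130 steps of its class computed alike the median move is -1.2 kcal/mol; between -3.5 kcal/mol and +0.6 kcal/mol lie eight of ten: this step lies inside that span. A next step of this class computed alike: its barrier at B3LYP-D3(BJ)/def2-SVP plus the class's median, give or take 2.3 kcal/mol, is what to expect at ωB97M-V/def2-TZVP: it held in eight of ten or more of these steps. For this step too the sum came within the allowance: 16.7 kcal/mol, 0.1 kcal/mol from its barrier at ωB97M-V/def2-TZVP; with nothing added the two barriers lie 1.1 kcal/mol apart; this step is itself among the 130 steps counted.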